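Read the groups at the reacting atoms straight off the reaction as drawn: `F[C:1](=[CH2:4])[CH:5]=[O:6].CCO[CH:8]=[CH2:9]>>CCO[C@H:8]1[O:6][CH:5]=[C:1](F)[CH2:4][CH2:9]1`. The step drawn here, read from left to right, is a hetero-Diels-Alder reaction of a heterodiene with an alkene.

What sits at those atoms? On the left stands an aldehyde, `[CH2:4]=[C:1](F)[CH:5]=[O:6]`: C5 carries a hydrogen and the oxygen O6, and its neighbour C1 carries a fluorine and the methylene end C4. Its partner is ethyl vinyl ether, `[CH2:9]=[CH:8]OCC`: C8 carries the ethoxy oxygen and a hydrogen, and C9 is the methylene end. And on the right? You find one molecule, `CCO[C@@H:8]1[CH2:9][CH2:4][C:1](F)=[CH:5][O:6]1`, with a ring of six atoms: the oxygen O6 and five carbons.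

Which bonds are new? C4-C9 forms between the two methylene ends, and O6-C8 forms between the aldehyde oxygen and the carbon bearing the ethoxy group. Is anything gone? The drawing shows no pair of bonded atoms parted, but you do see double bonds disappear. C4-C1 drops to a single bond, C9-C8 drops to a single bond, and C5-O6 drops to a single bond. C1-C5 rises to a double bond, and the fluorine on C1 now sits on that double bond. C8 now carries two oxygens, O6 in the ring and the ethoxy oxygen outside it.

Reaction energies are differences between the separate, relaxed molecules of the two sides; both levels are run on one set of geometries, from B3LYP-D3(BJ)/def2-SVP; all energies are electronic energies in the gas phase. From B3LYP/def2-SVP to B3LYP-D3(BJ)/def2-SVP this step's reaction energy goes from -27.7 kcal/mol to -33.5 kcal/mol; that is a shift of -5.8 kcal/mol. Over 174 counted steps of this class, the median shift is -6.8 kcal/mol and eight of ten fall between -8.8 kcal/mol and -5.6 kcal/mol; this step, one of those counted, lies inside that span. For a further step in this class, its reaction energy at B3LYP/def2-SVP less 6.8 kcal/mol stands for the one at B3LYP-D3(BJ)/def2-SVP, give or take 2.0 kcal/mol, as far as that span reaches from the median; it is the shift's spread that the margin measures: how near either level comes to the true value is another matter. Applied to this step, the rule turns -27.7 kcal/mol into -34.5 kcal/mol (less 6.8 kcal/mol); the value computed at B3LYP-D3(BJ)/def2-SVP is -33.5 kcal/mol, 1.0 kcal/mol away, inside the margin.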